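The question is what number to quote as the barrier of one saddle point, when that saddle point can be counted in several ways.

The step as drawn is `[CH:9]#[N+:6][O-:2].c1coc([C:3]#[N:8])n1>>c1coc(-[c:3]2[o:2][n:6][cH:9][n:8]2)n1`. In the first partner, `[CH:9]#[N+:6][O-:2]`, the reacting carbon C9 carries one hydrogen and is joined to N6, and N6 is joined to O2. N6 bears the positive formal charge and O2 the negative one. In the second partner, `[N:8]#[C:3]c1ncco1`, the cyano group of C3 and N8 sits on a ring carbon that stands between the oxygen and the nitrogen of a five-membered ring. Two bonds must form, C9-N8 and O2-C3. The product `c1coc(-[c:3]2[n:8][cH:9][n:6][o:2]2)n1` then holds a new five-membered ring of O2, N6, C9, N8 and C3, joined by C3 to the ring that was there from the start.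

As drawn, from left to right, this step is a 1,3-dipolar cycloaddition of a nitrile oxide to a nitrile.

How high does the saddle point stand? In which kind of energy is that height given, and from which starting point?

The level is ωB97M-V/def2-TZVP//B3LYP-D3(BJ)/def2-SVP in the gas phase and the energies are given in electronic energy, unless something else is named; a barrier is counted from the separated molecules. For this step the calculation gives a 15.9 kcal/mol barrier in electronic energy above the separated molecules at ωB97M-V/def2-TZVP//B3LYP-D3(BJ)/def2-SVP in the gas phase.

Now the kinds of energy, one after the other. The first correction brings a 17.1 kcal/mol barrier in electronic energy with zero-point energy above the separated molecules at ωB97M-V/def2-TZVP//B3LYP-D3(BJ)/def2-SVP in the gas phase. The next entry on the ladder is a 16.3 kcal/mol barrier in enthalpy above the separated molecules at ωB97M-V/def2-TZVP//B3LYP-D3(BJ)/def2-SVP in the gas phase. Then comes a 27.1 kcal/mol barrier in free energy (harmonic, 1 atm) above the separated molecules at ωB97M-V/def2-TZVP//B3LYP-D3(BJ)/def2-SVP in the gas phase. A different treatment of the soft vibrations gives a 27.9 kcal/mol barrier in free energy (low modes after Grimme, 1 atm) above the separated molecules at ωB97M-V/def2-TZVP//B3LYP-D3(BJ)/def2-SVP in the gas phase.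

The standard state of a free energy for dissolved species is the reference concentration at which each species is counted, a molar concentration in place of a pressure. On that footing the harmonic treatment comes to a 25.2 kcal/mol barrier in free energy (harmonic, 1 M) above the separated molecules at ωB97M-V/def2-TZVP//B3LYP-D3(BJ)/def2-SVP in the gas phase. The treatment of the soft vibrations comes to a 26.0 kcal/mol barrier in free energy (low modes after Grimme, 1 M) above the separated molecules at ωB97M-V/def2-TZVP//B3LYP-D3(BJ)/def2-SVP in the gas phase.

From where is the barrier counted? The two partners also form a complex, and that complex is a starting point of its own. Counted from there, the step has a 20.3 kcal/mol barrier in electronic energy above the complex of the two partners at ωB97M-V/def2-TZVP//B3LYP-D3(BJ)/def2-SVP in the gas phase. The free-energy count from the same start is a 22.4 kcal/mol barrier in free energy (low modes after Grimme, 1 atm) above the complex of the two partners at ωB97M-V/def2-TZVP//B3LYP-D3(BJ)/def2-SVP in the gas phase.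

Where does the step lead? The path has a -51.1 kcal/mol reaction energy in electronic energy between the minima at the two ends of the path at B3LYP-D3(BJ)/def2-SVP in the gas phase. The step also shows a -56.1 kcal/mol reaction energy in electronic energy between the minima at the two ends of the path at ωB97M-V/def2-TZVP//B3LYP-D3(BJ)/def2-SVP in the gas phase.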